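Start with the bonds, by their labels: in `[H]/N=C\[N+:1]([C:8](=[CH2:6])[CH2-:4])=[CH2:7]>>[CH2:6]=[C:8]=[CH2:4].[H]/N=C\[N:1]=[CH2:7]`, C8-N1 breaks and C4-C8 rises to a double bond. The steps classed with this one are steps that start from one molecule, taken from a public data set and computed anew; they share one pattern of bonds with it: a carbon-nitrogen bond breaks and a carbon-carbon single bond becomes a double bond. Membership goes by the changing bonds and by which of them share an atom, not by what else the molecule bears; the largest member has 10 non-hydrogen atoms.

The reactant is one open-chain molecule that carries both formal charges: plus on N1, minus on C4. N1 has three neighbours: the methylene carbon C7 through a double bond, C8 through a single bond, and the carbon of a short imine arm through a single bond. That arm ends in a nitrogen bearing a hydrogen, and its carbon bears one hydrogen. C8 is a branch point with no hydrogen: besides N1 it holds the methylene end C6 through a double bond and the negatively charged methylene end C4 through a single bond. The molecule has no ring, and the reacting atoms carry no substituent beyond these. The step splits it into two neutral molecules. New in the first, allene `[CH2:6]=[C:8]=[CH2:4]`, is that C8 holds double bonds to both C4 and C6, with C4 free of its formal minus; new in the second, `[H]/N=C\[N:1]=[CH2:7]`, is that N1 has two neighbours and no formal charge.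

Both barriers are electronic energies in the gas phase, counted from the minimum at the reactant end of the path, on geometries from B3LYP-D3(BJ)/def2-SVP. Between M06-2X/def2-TZVP and ωB97M-V/def2-TZVP this step's barrier moves by -1.9 kcal/mol: from 10.5 kcal/mol to 8.6 kcal/mol. Its class, 87 steps computed alike, has a median of -0.9 kcal/mol for that change, with eight of ten from -1.5 kcal/mol to -0.3 kcal/mol: this step lies under the lower end of that span. For a next step of this class computed alike, add the class's median to its barrier at M06-2X/def2-TZVP and allow 0.6 kcal/mol either way for the barrier at ωB97M-V/def2-TZVP: of the steps counted, eight of ten or more bear that out. Left as it stands, this step's 10.5 kcal/mol at M06-2X/def2-TZVP lies 1.9 kcal/mol from its barrier at ωB97M-V/def2-TZVP; the sum with the median, 9.6 kcal/mol, is 1.0 kcal/mol off, outside the allowance. This step is one of the 87 steps counted.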